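At the saddle point of `C[CH2:8][NH:9]/[C:6](O)=[N:4]/N>>[H]/[N:9]=[C:6](\O)[N:4](N)[CH2:8]C` the reacting atoms C8, N9, C6 and N4 form a ring of four atoms. A carbon-nitrogen bond forms, a carbon-nitrogen bond breaks, a carbon-nitrogen single bond becomes a double bond and a carbon-nitrogen double bond becomes a single bond: this step and the other members of its class, steps that start from one molecule, taken from a public data set and computed anew, share this pattern of bonds. The sorting looks at the changing bonds and at which of them share an atom, at nothing beyond in the molecule; the members hold up to 9 non-hydrogen atoms. The reactant, `C[CH2:8][NH:9]/[C:6](O)=[N:4]/N`, is a neutral open-chain molecule of seven non-hydrogen atoms. Its carbon C6 has three neighbours: the oxygen of a hydroxyl group, N9 through a single bond and N4 through a double bond. N9 bears one hydrogen and an ethyl group, attached through the methylene carbon C8, which carries the methyl group and two hydrogens. N4 bears an amino group and no hydrogen; the nitrogen of that amino group carries two hydrogens. C8 and N4 are linked through N9 and C6. In this single step, C8-N4 forms and C8-N9 breaks. N9-C6 rises to a double bond, and C6-N4 drops to a single bond. Two of the changing bonds share C8, and the other two share C6. The product, `[H]/[N:9]=[C:6](\O)[N:4](N)[CH2:8]C`, has the ethyl group on N4, which now bears C8, C6 and the amino group through three single bonds, while N9 now bears its hydrogen and a double bond to C6. One level throughout, B3LYP-D3(BJ)/def2-SVP, geometries and harmonic frequencies included; 298.15 K, an ideal gas at 1 atm; in this class one molecule passes through the saddle point; each barrier is taken from the minimum at the reactant end of the path. A Gibbs free energy of activation adds to the electronic barrier the changes in zero-point energy, thermal enthalpy and, times minus the temperature, entropy. This step's barrier: 73.9 kcal/mol in electronic energy, 71.4 kcal/mol in free energy; the correction is -2.5 kcal/mol. Among 76 steps of this class the correction runs from -3.2 kcal/mol to -0.7 kcal/mol in four cases of five, with -1.8 kcal/mol as its median; the step told here lies inside that range. The rule to carry over: electronic barrier less 1.8 kcal/mol gives the barrier in free energy, within 1.4 kcal/mol for at least four in five counted steps. What the median correction gives here, 72.1 kcal/mol, misses the computed 71.4 kcal/mol by 0.7 kcal/mol: inside the margin.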